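Look at the reactant with me, `C[C:4](=[CH2:7])[NH:1][CH2:5][CH2:8]O`. You see a nitrogen, N1, that carries one hydrogen and sits between two carbon arms. On one side is C4, which bears a methyl group and a double bond to the terminal methylene C7. On the other side is the methylene C5, joined to C8, and C8 in turn carries the hydroxyl group. Now look at the product, `C/[C:4]([CH2:7][CH2:8]O)=[NH+:1]/[CH2-:5]`. What has moved? C8, with its hydroxyl group still attached, is now joined to C7. The bond C8-C7 forms and the bond C8-C5 breaks. C5 keeps both hydrogens and is drawn with a negative formal charge, N1 with a positive one, and the double bond at C4 is now drawn toward N1. No hydrogen changes its place.

What would you predict from these drawings alone? A forecaster who saw only the structures reasoned that a saturated carbon has no easy way to hop across a bridge of three atoms. It reasoned that C8 should be freed from C5 before C7 could receive it. The forecaster concluded that the breaking would come ahead of the forming, and that the path would run in two stages through a single transition state. It expected separated charges without any compensation in the product. The forecaster inferred that the transition state should be late. It guessed a very high barrier.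

Now follow the path itself. Two conventions come in here: the level is B3LYP-D3(BJ)/def2-SVP in the gas phase and the energies are given in electronic energy, unless something else is named; a barrier is counted from the minimum at the reactant end of the path. Also, the charges are IAO charges and the bond orders are of Wiberg's kind, in the IAO basis.

Where do the two bonds at C8 stand in the middle of the stretch? Keep your eye on both distances from C8: at 50% of the stretch of the path in which the bonds change the electronic energy at B3LYP-D3(BJ)/def2-SVP in the gas phase is 72.2 kcal/mol above the minimum at the reactant end of the path, with C8-C7 at 2.34 Å (bond order 0.31), C8-C5 at 2.43 Å (0.50). Where does the top of the path lie? In the calculation, the transition state comes at 59% of the stretch of the path in which the bonds change. On the question of its position, the blind forecast that the transition state would be late does not hold: judged by how far the bond changes have come, the transition state is central.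

How high is that top? The path's own summit amounts to a barrier of 74.1 kcal/mol in electronic energy above the minimum at the reactant end of the path at B3LYP-D3(BJ)/def2-SVP in the gas phase. A single-point energy on the same geometries yields a barrier of 81.4 kcal/mol in electronic energy above the minimum at the reactant end of the path at ωB97M-V/def2-TZVP//B3LYP-D3(BJ)/def2-SVP in the gas phase. The blind forecast of 70.0 kcal/mol for the barrier in electronic energy above the minimum at the reactant end of the path at B3LYP-D3(BJ)/def2-SVP in the gas phase came out 4.1 kcal/mol too low.

Do the two bonds change one after the other? For the bond that forms, C8-C7 is half changed at 62% of the stretch of the path in which the bonds change. For the bond that breaks, C8-C5 is half changed at 51% of that stretch. As to the sequence, the blind forecast that C8-C5 would change before C8-C7 along the path has the numbers leaning its way: they put C8-C5 ahead, though not by enough on every measure for a firm call. Concerning the shape of the path, the forecast that the path would run in two stages does not hold: the path runs in one stage.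

Finally, go to the product end and look once again at C8 and its two carbon neighbours: at 98% of the stretch of the path in which the bonds change the electronic energy at B3LYP-D3(BJ)/def2-SVP in the gas phase is 48.5 kcal/mol above the minimum at the reactant end of the path, with C8-C7 at 1.74 Å (bond order 0.90), C8-C5 at 2.74 Å (0.05).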